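Question: what does this step make of its two reactants, and what margin belongs on a further step of its class?

In `C[C:1]#[N+:9][CH2-:7].C[N:6]=[CH2:3]>>C[C:1]1=[N:9][CH2:7][N:6](C)[CH2:3]1`, a methyl group sits on C1 and another methyl group sits on N6, while C3 and C7 each carry two hydrogens. As drawn, from left to right, this step is a 1,3-dipolar cycloaddition of a nitrile ylide to an imine.

The nitrile ylide `[CH2-:7][N+:9]#[C:1]C` has C1 triple-bonded to N9, which bears a formal positive charge, and N9 is singly bonded to C7, which bears a formal negative charge. The imine `[CH2:3]=[N:6]C` has a double bond between C3 and N6. The product `C[C:1]1=[N:9][CH2:7][N:6](C)[CH2:3]1` is a neutral five-membered ring with two nitrogen atoms. C1-C3 and C7-N6 are the new bonds, and no bond breaks as drawn. C3-N6 drops to a single bond. C1 and N9 are joined by a double bond in the ring. C7 stands between N9 and N6, and N6 carries three carbon neighbours: its methyl group, C3 and C7.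

The comparison is of electronic energies in the gas phase; a reaction energy is the difference between the separate, relaxed molecules of the two sides; one set of geometries, optimised at B3LYP-D3(BJ)/def2-SVP, serves both levels. This step's reaction energy is -64.6 kcal/mol at B3LYP-D3(BJ)/def2-SVP and -59.4 kcal/mol at B3LYP-D3(BJ)/def2-TZVP, a shift of +5.2 kcal/mol. For this class (45 counted steps), the shift has a median of +5.9 kcal/mol, eight of ten from +5.2 kcal/mol to +7.0 kcal/mol; among those counted, this step lies at the lower end of that span. For a further step of this class, the reaction energy at B3LYP-D3(BJ)/def2-TZVP is estimated as the one at B3LYP-D3(BJ)/def2-SVP plus 5.9 kcal/mol, give or take 1.1 kcal/mol, that span's farthest reach from its median; what the margin covers is the shift's spread among the counted steps, not the error of either level. For this step the rule yields -64.6 kcal/mol plus 5.9 kcal/mol, that is -58.7 kcal/mol, against -59.4 kcal/mol at B3LYP-D3(BJ)/def2-TZVP, 0.7 kcal/mol away, inside the margin. With the geometries unchanged, a better level, ωB97M-V/def2-TZVP, gives this step a reaction energy of -70.0 kcal/mol.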